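You have two molecules in front of you, and the place to start is the groups that sit on the reacting atoms: `C[C:6](C)=[NH:9].C=C[CH:3]([CH:2]=O)[NH2:5]>>[H]/[N:5]=[CH:3]/C=C.C[C:6](C)([NH2:9])[CH:2]=O`. Its class: steps of two public data sets, computed anew, in which bonds between the same elements form, break and change their order in the same pattern.

What is the left-hand molecule? It is the imine of acetone: C6 carries two methyl groups and a double bond to N9, and N9 carries one hydrogen. And its partner? It is an aminoaldehyde built around C3. That carbon bears one hydrogen, a vinyl group, the formyl carbon C2 and the amino nitrogen N5. C2 carries its oxygen and one hydrogen. N5 carries two hydrogens, and H5 is the one that changes partner.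

Which bonds change? Two bonds form and two break, and two more change their order. C2-C3 breaks, and C6-C2 forms, so the formyl group leaves C3 for C6. H5-N5 breaks, and N9-H5 forms, so H5 passes from N5 to N9. C3-N5 rises to a double bond. C6-N9 drops to a single bond. The vinyl group and the two methyl groups stand on none of the changing bonds.

How are the reacting atoms linked at the saddle point? They form a ring of six atoms: go round from C6 to C2, C3, N5, H5 and N9, and you are back at C6.

What is new in the products? In `[H]/[N:5]=[CH:3]/C=C`, C3 bears its vinyl group and one hydrogen beside the new double bond to N5, which keeps one hydrogen. In `C[C:6](C)([NH2:9])[CH:2]=O`, C6 bears the formyl group through a new carbon-carbon bond, and N9 is now an amino group with two hydrogens.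

Geometries from B3LYP-D3(BJ)/def2-SVP; on them electronic energies in the gas phase, barriers from the separated molecules.

At M06-2X/def2-TZVP this step's barrier is 58.1 kcal/mol, at ωB97M-V/def2-TZVP 60.4 kcal/mol: a move by +2.3 kcal/mol.

Its class, 88 steps computed alike, has a median of +1.9 kcal/mol for that change, with eight of ten from +0.4 kcal/mol to +2.6 kcal/mol: this step lies inside that span.

What to allow for on a next step of this class computed alike: 1.5 kcal/mol around the barrier at M06-2X/def2-TZVP with the class's median added, as in eight of ten or more of these steps.

On this step itself 58.1 kcal/mol with the median added gives 60.0 kcal/mol, 0.4 kcal/mol from the 60.4 kcal/mol at ωB97M-V/def2-TZVP: within that allowance; taken as it is, the barrier at M06-2X/def2-TZVP misses that at ωB97M-V/def2-TZVP by 2.3 kcal/mol; this step is one of the 88 steps counted.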